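The two reactants are `CC(=O)[CH:1]=[N+:4]=[N-:2]` and `CS[CH:6]=[CH2:5]`. In the diazo compound, C1 carries one hydrogen and an acetyl group and is joined by a double bond to N4, the central nitrogen with the formal positive charge. N4 is in turn joined to the terminal nitrogen N2, which bears the formal negative charge. In the alkene, C6 carries a methylthio group and one hydrogen, while C5 is an unsubstituted methylene end. The product `CS[C@H:6]1[N:2]=[N:4][C@@H:1](C(C)=O)[CH2:5]1` is a ring of five atoms, made up of C1, N4, N2, C6 and C5. In it the acetyl group still sits on C1 and the methylthio group still sits on C6.

Comparing the two sides of the equation gives the changes. C1-C5 forms, joining the acetyl-bearing carbon to the methylene end. N2-C6 forms, joining the terminal nitrogen to the sulfur-bearing carbon. C1-N4 drops to a single bond, and C5-C6 drops to a single bond. The formal charges on the two nitrogen atoms vanish, and the ring keeps a nitrogen-nitrogen double bond. The reacting atoms form a ring of five atoms in the transition state, and the acetyl carbonyl group is s-trans to the reacting C1-N4 double bond.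

The drawing leaves several things open. How many stages does the path have? Where on it does the transition state lie, and how high is it? At what point of the path does each of the two new bonds reach the middle of its change?

Two conventions are needed for what comes next: charges are IAO charges and bond orders are Wiberg bond orders in the IAO basis, and unless something else is named, an energy here is an electronic energy at B3LYP-D3(BJ)/def2-SVP in the gas phase, and a barrier is counted from the complex of the two partners.

On the number of stages, the calculation finds that the path has a single stage. The walk along it starts at the reactant end, where the thing to look at is the separation of the two atom pairs that are to be joined. The calculation finds that at 4% of the stretch of the path in which the bonds change the electronic energy at B3LYP-D3(BJ)/def2-SVP in the gas phase is 9.9 kcal/mol above the complex of the two partners, with C1-C5 at 2.57 Å (bond order 0.07), N2-C6 at 2.59 Å (0.06).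

The next thing to locate is the top of the profile. According to the calculation, the transition state lies at 38% of the stretch of the path in which the bonds change, and judged by how far the bond changes have come, the transition state is early. The climb comes out as a 20.0 kcal/mol barrier in electronic energy above the complex of the two partners at B3LYP-D3(BJ)/def2-SVP in the gas phase. On the same geometry, the second method gives a 22.4 kcal/mol barrier in electronic energy above the complex of the two partners at ωB97M-V/def2-TZVP//B3LYP-D3(BJ)/def2-SVP in the gas phase.

Beyond the top, each new bond can be asked for the middle of its change. For the carbon-carbon bond, the calculation finds that C1-C5 is half changed at 45% of the stretch of the path in which the bonds change. For the nitrogen-carbon bond, it finds that N2-C6 is half changed at 52% of that stretch.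

What remains is the product end, where the two contacts of the ring and the energy are worth reading once again. There the calculation finds that at 98% of the stretch of the path in which the bonds change the electronic energy at B3LYP-D3(BJ)/def2-SVP in the gas phase is -14.7 kcal/mol above the complex of the two partners, with C1-C5 at 1.57 Å (bond order 0.96), N2-C6 at 1.65 Å (0.88).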